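The reactant `C[CH:7]([C:1](N)=[O:5])[C:8](N)=O` has a central carbon, C7, that bears a hydrogen, a methyl group and two primary amide groups. One amide is attached through C1, whose carbonyl oxygen is O5; the other is attached through C8. Both C1 and C8 carry an amino group of their own, and C8 keeps its own carbonyl oxygen on both sides of the reaction.

Two products are drawn from this reactant, and the same bonds change in both. C8-O5 forms and C7-C8 breaks, so that the carbamoyl group stands on oxygen in the product where it stood on carbon in the reactant. C7-C1 rises to a double bond, and C1-O5 drops to a single bond. The four reacting atoms C7, C1, O5 and C8 form a ring of four atoms at each transition state. Channel 1 is written `C[CH:7]([C:1](N)=[O:5])[C:8](N)=O>>C/[CH:7]=[C:1](/N)[O:5][C:8](N)=O` and gives `C/C=C(/N)OC(N)=O`; channel 2 gives `C/C=C(\N)OC(N)=O`. The two products are the two geometric isomers about the new double bond, and nothing else in the drawn structures sets them apart.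

What would one expect from the structures alone? The forecaster pictured the methyl group of channel 1 on the side of O5 and of the migrating carbamoyl group. It thought that in channel 2 the methyl group would lie on the side of the amino group of C1. The forecaster reasoned that a methyl group beside the four-membered ring would press against the migrating group and add to the energy of that transition state. In the forecaster's view the amino group was the smaller neighbour, so channel 2 should be spared this contact. The forecaster assumed that the electronic situation at C1, O5 and C8 would be alike in the two channels. The forecaster expected that channel 2 would have the lower barrier, and that the gap would be a matter of spatial demand only.

The two saddle points can be set side by side before any energy is asked for. On terms: by bond order is meant the Wiberg bond order in the IAO basis, by charge the IAO charge, at B3LYP-D3(BJ)/def2-SVP on the data set's geometries. At the two transition states, the two channels are about the same in the share of its change in bond order that C8-O5 has made, the share of its change in bond order that C7-C8 has made, the charge on C8 and the charge on C7, all at the transition state. For the oxygen that receives the carbamoyl group, the calculation gives O5 with a charge of -0.44 e at the transition state of channel 1 and O5 with a charge of -0.46 e at the transition state of channel 2.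

The heights come next, and with them a convention: barriers are counted from the reactant as the data set optimised it on its own; unless something else is named they are given in electronic energy, in the gas phase, at B3LYP-D3/TZVP. The energies are the RGD1 data set's own, at B3LYP-D3/TZVP; the set assigned each saddle point to its reaction with a trained classifier and reports no path followed from any of them at a DFT level; bond orders and charges are ours, at B3LYP-D3(BJ)/def2-SVP on the data set's geometries. On which barrier lies where: the blind forecast that channel 2 would have the lower barrier holds: the barrier in electronic energy at B3LYP-D3/TZVP in the gas phase (above the reactant as the data set optimised it on its own) on channel 1, 69.5 kcal/mol, is higher than that on channel 2, 66.1 kcal/mol. For the two product sides the calculation finds that the reaction energy in electronic energy at B3LYP-D3/TZVP in the gas phase (between the molecules of the two sides, each as the data set optimised it on its own) on channel 1, 24.7 kcal/mol, and that on channel 2, 24.6 kcal/mol, are about the same. For the barriers the calculation finds that the barrier in electronic energy at B3LYP-D3/TZVP in the gas phase (above the reactant as the data set optimised it on its own) of channel 2 lies 3.4 kcal/mol below that of channel 1. On the size of that gap: the blind forecast of 2.0 kcal/mol for the gap by which channel 2 would lie below the other, both barriers taken in electronic energy at B3LYP-D3/TZVP in the gas phase (above the reactant as the data set optimised it on its own), came out 1.4 kcal/mol too small, which counts as a hit. As far as these two computed saddle points go, channel 2 is favoured over channel 1, of the channels that the data set holds from this reactant.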